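What does one see in `[H]/N=C/[CH:1]=[CH:7]\[N:3](C)[CH3:8]>>[H]/N=C/[CH:1](/[CH:7]=[N:3]/C)[CH3:8]`? The forecaster thought of a methyl group shifting across an enamine unit, from N3 to C1.

Which atoms take part? C7 carries N3, and N3 holds two methyl groups, of which C8 is one. C1 is joined to C7 by the double bond and carries the imine group. In the product C8 stands on C1. C8-N3 breaks and C8-C1 forms in the same step, while N3-C7 rises to a double bond and C7-C1 drops to a single bond.

How hard should such a shift be? The forecaster reasoned that a concerted shift with retention at the migrating carbon would be orbitally disfavoured. It pictured the methyl partly bonded to both N3 and C1 in a four-centred arrangement. The forecaster judged that neither an ionic nor a radical pathway would be well stabilised. The forecaster concluded that the barrier would lie in the range of forbidden alkyl shifts.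

How long should the two partial bonds be at the transition state? The forecaster expected both to be stretched beyond normal single-bond lengths. It reasoned that C8-N3 would be the shorter of the two because a carbon-nitrogen bond should be shorter than a carbon-carbon bond.

Where should the transition state stand? The forecaster concluded that it would lie centrally between reactant and product with the methyl bridged between N3 and C1.

What do the energies say? What follows is electronic energy at ωB97M-V/def2-TZVP on geometries from B3LYP-D3(BJ)/def2-SVP in the gas phase wherever nothing else is named, with each barrier counted from the minimum at the reactant end of the path. For the step as a whole the calculation finds a reaction energy in electronic energy between the minima at the two ends of the path at ωB97M-V/def2-TZVP//B3LYP-D3(BJ)/def2-SVP in the gas phase that comes to -9.2 kcal/mol. The climb to the saddle point comes out as an 83.3 kcal/mol barrier in electronic energy above the minimum at the reactant end of the path at ωB97M-V/def2-TZVP//B3LYP-D3(BJ)/def2-SVP in the gas phase. The blind forecast of 55.0 kcal/mol for the barrier in electronic energy above the minimum at the reactant end of the path at ωB97M-V/def2-TZVP//B3LYP-D3(BJ)/def2-SVP in the gas phase came out 28.3 kcal/mol too low.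

What kind of path leads over that saddle point? The path runs in one stage. At the transition state the reacting atoms form a ring of four atoms.

What do the two partial bonds measure there? The reactant carries C8-N3 measuring 1.45 Å at the reactant end of the path. The optimised transition state has C8-N3 measuring 2.16 Å at the transition state. The forecast of 2.08 Å for C8-N3 came out 0.08 Å too short, which counts as a hit. The product carries C8-C1 measuring 1.53 Å at the product end of the path. The optimised transition state has C8-C1 measuring 2.46 Å at the transition state. The forecast of 2.15 Å for C8-C1 came out 0.31 Å too short.

What do the atoms carry along the way? The charges are IAO charges and the bond orders are of Wiberg's kind, in the IAO basis, at B3LYP-D3(BJ)/def2-SVP. The reactant has C8 with a charge of -0.30 e at the reactant end of the path, N3 with a charge of -0.11 e and C1 with a charge of -0.30 e. The saddle point has C8 with a charge of -0.29 e at the transition state, N3 with a charge of -0.16 e and C1 with a charge of -0.31 e.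

How far has each bond come, and where does the transition state stand? The saddle point has a C8-C1 bond order of 0.42 and a C8-N3 bond order of 0.36. Along the chain of N3, C7 and C1 it has an N3-C7 bond order of 1.85 and a C7-C1 bond order of 1.08. C8-C1 has covered 42% of the way to its product bond order, while C8-N3 has covered 64% of the way to its product bond order. At the transition state, C8-C1 is less advanced than C8-N3. On average the two forming and breaking bonds stand at 53% of their change in bond order at the transition state. The blind forecast that the transition state would be central holds: the saddle point is central.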